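On the board we have `C1(=O)N[C@H](C[N:2]2CCN(CC2)c2ccccc2)[C@@H](COC(=O)CCC)O1.C[CH2:6][Br:7]>>C([N+:2]1([CH2:6]C)CCN(CC1)c1ccccc1)[C@@H]1[C@H](OC(=O)N1)COC(=O)CCC.[Br-:7]`. The forecaster thought first of charge separation. Two neutral partners would have to develop an ion pair, and only their mutual attraction should ease the growing charges. The polarisability of the large substrate could give some further help. The forecaster concluded that the barrier should be high. The forecaster reasoned that three carbons on N2 and the methyl group on C6 would raise it further. The forecaster judged that a reasonably good donor at N2 and bromide as a good leaving group should help somewhat. The carbon-bromine bond should be stretched well past its normal value at the saddle point. The forecaster pictured the forming nitrogen-carbon bond as substantial though clearly longer than a finished one.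

Now let us read the drawing ourselves. What happens here is a halide displacement at carbon by a tertiary amine. The substrate holds a six-membered ring with two nitrogens, one of them bearing a phenyl group. It also holds a five-membered cyclic carbamate with a butanoate ester on its side chain. The labelled nitrogen N2 carries three carbons in the reactant and four in the product, where it bears the positive charge. The bromoethane contributes C6, and Br7 leaves as bromide. N2-C6 forms and C6-Br7 breaks.

A neural network potential named OrbMol v2 produced geometries and energies. From here on, barriers count from the two partners' complex, in gas-phase free energy (298 K and 1 atm, low modes after Grimme), unless said otherwise. The first question is how high this step stands. The calculation comes to a barrier of 35.7 kcal/mol. The blind guess of 27.0 kcal/mol for the barrier ended up 8.7 kcal/mol too low. The path began from one initial conformer.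

Before we read the saddle point, bond orders (Wiberg) and charges are those of GFN2-xTB. Between the two partners, the substrate has given up charge at the saddle point, and the bromoethane has taken up charge at the saddle point.

We turn to N2-C6. Our reference for it is N2-C6 measuring 1.52 Å at the path's product end. The saddle point shows N2-C6 with a bond order of 0.36 in the transition state and N2-C6 measuring 1.98 Å at the saddle point. The forecast of 2.08 Å for N2-C6 ended up 0.10 Å too long.

Now the other bond, C6-Br7. Its reference is C6-Br7 measuring 1.96 Å at the start of the path. At the saddle point we find C6-Br7 with a bond order of 0.51 at the transition state and C6-Br7 measuring 2.55 Å at the transition state. The forecast of 2.55 Å for C6-Br7 turned out right to the printed digit. The potential imitates ωB97M-V/def2-TZVPD.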